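Question: for the reaction `Cc1ccc([N:2]=[N+:6]=[N-:1])cc1.C/[CH:5]=[CH:9]\C=O>>Cc1ccc([N:2]2[N:6]=[N:1][C@@H:9](C=O)[C@H:5]2C)cc1`, state how high the barrier is, where the transition state lies and what the reaction energy is.

The answer starts at the reactant end, with the two partners as drawn. In `Cc1ccc([N:2]=[N+:6]=[N-:1])cc1` a chain of three nitrogens, N2, N6 and N1, hangs on a benzene ring through N2, and a methyl group stands on the ring carbon opposite. N2-N6 and N6-N1 are both drawn double, with the formal positive charge on N6 and the formal negative charge on N1. In `C/[CH:5]=[CH:9]\C=O` the double bond is C5-C9; C5 carries a methyl group, C9 a carbonyl group, and each keeps one hydrogen.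

As drawn, from left to right, this step is a 1,3-dipolar cycloaddition of an azide to an alkene.

The drawn product is `Cc1ccc([N:2]2[N:6]=[N:1][C@@H:9](C=O)[C@H:5]2C)cc1`. N2 is bonded to C5 there and N1 to C9, so a ring of five atoms closes, made of N2, N6, N1, C9 and C5. Two bonds form, N2-C5 and N1-C9. C5-C9 drops to a single bond, and N2-N6 drops to a single bond. N6-N1 is drawn double in the ring as well, the ring as drawn carries no formal charge, and the methyl and carbonyl groups stay on C5 and C9.

For the path itself, unless something else is named, an energy here is an electronic energy at B3LYP-D3(BJ)/def2-SVP in the gas phase and a barrier is counted from the complex of the two partners; the bond orders are of Wiberg's kind, in the IAO basis.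

The atoms to watch are the pairs N2 with C5 and N1 with C9. 24% of the way along the stretch of the path in which the bonds change, the electronic energy at B3LYP-D3(BJ)/def2-SVP in the gas phase lies 14.8 kcal/mol above the complex of the two partners; N2-C5 measures 2.29 Å (bond order 0.16), N1-C9 measures 2.44 Å (0.12).

Where does the transition state lie? The transition state lies at 46% of the stretch of the path in which the bonds change. The reacting atoms N2, N6, N1, C9 and C5 form a ring of five atoms there, and the carbonyl group on C9 is s-cis: its oxygen stands on the same side of its bond to C9 as the double bond C5-C9.

How high is the barrier at that point? The climb comes out as a barrier of 18.6 kcal/mol in electronic energy above the complex of the two partners at B3LYP-D3(BJ)/def2-SVP in the gas phase. Beside it stands a barrier of 22.3 kcal/mol in electronic energy above the complex of the two partners at ωB97M-V/def2-TZVP//B3LYP-D3(BJ)/def2-SVP in the gas phase.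

Is this transition state early or late? Early or late is judged here by the bond orders: on average the two forming bonds have come 37% of their way at the transition state (early under 40%, late over 60%), which makes it early; the place on the way, in per cent of the stretch, is a second measure. The path runs in one stage.

The bonds to look at next are again N2-C5 and N1-C9. 73% of the way along the stretch of the path in which the bonds change, the electronic energy at B3LYP-D3(BJ)/def2-SVP in the gas phase lies 9.6 kcal/mol above the complex of the two partners; N2-C5 measures 1.76 Å (bond order 0.72), N1-C9 measures 1.90 Å (0.67). The point at 73% of that stretch is not the path's end: its energy stands 24.5 kcal/mol above the minimum at the product end of the path. The calculation gives a reaction energy that comes to -14.9 kcal/mol in electronic energy between the minima at the two ends of the path at B3LYP-D3(BJ)/def2-SVP in the gas phase.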